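In `CCC[C:4]#[N+:9][CH2-:3].C[C:2](C)=[N:5]CC#N>>CCC[C:4]1=[N:9][CH2:3][N:5](CC#N)[C:2]1(C)C` two bonds have to be made, C4-C2 and C3-N5, and no bond is drawn as broken. One molecule, `CCC[C:4]#[N+:9][CH2-:3]`, is built around the sequence C4, N9, C3: C4 carries a propyl group, N9 stands in the middle with a formal positive charge, and C3 is a methylene end with a formal negative charge. The other molecule, `C[C:2](C)=[N:5]CC#N`, holds the double bond between C2 and N5. C2 carries two methyl groups and N5 carries a cyanomethyl group, whose cyano group is drawn alike on both sides of the reaction. C4 has to meet C2 and C3 has to meet N5, so each end of the sequence finds one end of the double bond. The product, `CCC[C:4]1=[N:9][CH2:3][N:5](CC#N)[C:2]1(C)C`, holds a five-membered ring. Its ring atoms are C4, N9, C3, N5 and C2. N5 now carries three single bonds, to C2, to C3 and to the cyanomethyl group, and C2 carries four, to N5, to C4 and to its two methyl groups. The step drawn here, read from left to right, is a 1,3-dipolar cycloaddition of a nitrile ylide to an imine.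

For the numbers below, charges are IAO charges and bond orders are Wiberg bond orders in the IAO basis. In the drawing, C2-N5 drops to a single bond and C4-N9 drops from a triple to a double bond. The structures leave open where on the path the energy peaks, how high that peak stands and how far the changing bonds have come there. For the energies, unless the sentence names something else, read every energy as electronic energy at B3LYP-D3(BJ)/def2-SVP in the gas phase and every barrier as measured from the complex of the two partners.

Where on the path does the transition state lie? The transition state lies at 46% of the stretch of the path in which the bonds change. How far have the bond changes come there? Judged by how far the bond changes have come at the transition state, 28% on average (under 40% early, over 60% late), the transition state is early; the per cent of the stretch says where it lies on the way, which is another measure. The atom pairs to look at in this structure are C4 with C2 and C3 with N5. 46% into the stretch of the path in which the bonds change, the electronic energy at B3LYP-D3(BJ)/def2-SVP in the gas phase stands at 7.7 kcal/mol above the complex of the two partners; C4-C2 is 2.18 Å long (bond order 0.33), C3-N5 is 2.52 Å long (0.20). How high is the climb to this structure? The climb comes out as a barrier of 7.7 kcal/mol at B3LYP-D3(BJ)/def2-SVP in the gas phase, in electronic energy, above the complex of the two partners. Beside it stands a barrier of 9.9 kcal/mol at ωB97M-V/def2-TZVP//B3LYP-D3(BJ)/def2-SVP in the gas phase, in electronic energy, above the complex of the two partners. Along the path the bonds change in one stage.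

The pairs to read again on the far side of the transition state are C4 with C2 and C3 with N5. 74% into the stretch of the path in which the bonds change, the electronic energy at B3LYP-D3(BJ)/def2-SVP in the gas phase stands at 7.5 kcal/mol below the complex of the two partners; C4-C2 is 1.81 Å long (bond order 0.76), C3-N5 is 2.11 Å long (0.61). From the point at 74% of that stretch the energy has 44.7 kcal/mol yet to fall to the minimum at the product end of the path. The step as a whole has a reaction energy of -52.2 kcal/mol at B3LYP-D3(BJ)/def2-SVP in the gas phase, in electronic energy, between the minima at the two ends of the path. On the same geometries the more reliable ωB97M-V/def2-TZVP gives this step a reaction energy of -59.4 kcal/mol.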